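The forecaster could see the drawn structures, the list of bonds that change and the question put to it. It could not see a single number from the calculation. The reaction as drawn is `O=S(c1ccc(F)cc1)(N[C@@H]1[C@@H](C/C=C\CCC(=O)O)[C@H:7]([CH2:4]C1)[O:2][C:5](C)=[O:6])=O>>C[C:5]([OH:6])=[O:2].Fc1ccc(cc1)S(=O)(N[C@@H]1[C@H]([CH:7]=[CH:4]C1)C/C=C\CCC(=O)O)=O`.

The reaction is a loss of acetic acid from an acetate.

What do the structures show? O2 joins the acetate group to C7 in a five-membered carbon ring, and C4 is the ring neighbour of C7, bearing H4. Further round the ring stand a side chain ending in a carboxylic acid and a carbon bearing a sulfonamide nitrogen. In the drawing O6-H4 forms, O2-C7 and C4-H4 break, and C7-C4 turns into a double bond. In the acetic acid, C5-O6 becomes a single bond and C5-O2 becomes a double bond.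

How high should the barrier be? A hydrogen on C4 cis to the acetate should sit nearly eclipsed with the leaving oxygen, so the ring should exact little penalty. The forecaster reasoned that the secondary carbon C7 could carry a partial positive charge. The forecaster expected no help from an aryl or other strong stabilising group at C7. The sulfonamide was thought to disfavour that charge slightly. The forecaster assumed that a cyclic unimolecular transition state would keep the free energy barrier close to the electronic one. The forecaster concluded with a single figure for the barrier.

And the hydrogen between C4 and O6? The forecaster pictured H4 in flight at the transition state with two similar distances. It expected the O6-H4 distance to be marginally shorter because the developing acetate would be a strong base.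

Now the calculation. A neural network potential named OrbMol v2 gave both geometries and energies. The potential mimics ωB97M-V/def2-TZVPD. A small network taught on like steps at the potential's target DFT level adjusted the electronic energies and left the geometries unchanged. The zero is the minimum at the start of the path, with gas-phase free energy (low modes treated after Grimme, 1 atm and 298 K).

What does the step cost? The climb comes out as a 40.6 kcal/mol barrier. The blind forecast of 43.0 kcal/mol for the barrier turned out 2.4 kcal/mol too high. Next comes a 4.5 kcal/mol reaction energy, from one end of the path to the other, the products staying together as one complex. A single starting conformer underlies the barrier.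

What happens at the leaving oxygen? The reactant has O2-C7 at 1.45 Å at the path's start, and the saddle point has O2-C7 at 2.08 Å at the transition state.

How do the heavy atoms stand at the transition state? Wiberg bond orders were taken from GFN2-xTB. The calculation returns an O2-C7 bond order of 0.27 in the transition state, beside a C7-C4 bond order of 1.37. Within the acetate group the saddle point carries a C5-O6 bond order of 1.41 and a C5-O2 bond order of 1.49.

What remains is H4. Its two partners at the transition state have a C4-H4 bond order of 0.49 and an O6-H4 bond order of 0.32.

The carbon partner comes up for length now. The reactant has a C4-H4 length of 1.09 Å at the path's reactant end, and the saddle point has C4-H4 at 1.28 Å in the transition structure. The guess of 1.31 Å for C4-H4 was 0.03 Å too long.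

The oxygen partner closes the question. The product has O6-H4 measuring 0.98 Å at the path's product end, and the saddle point has O6-H4 of length 1.35 Å at the transition state. The guess of 1.29 Å for O6-H4 turned out 0.06 Å too short. Thermal terms stem from the uncorrected potential.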